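`COC(=O)C[C:2](=[CH2:6])[CH2:1][S:9][C:4]#[N:7]>>COC(=O)C[C:2]([CH2:6][N:7]=[C:4]=[S:9])=[CH2:1]`

`COC(OC)[C:2](=[CH2:6])[CH2:1][S:9][C:4]#[N:7]>>COC(OC)[C:2]([CH2:6][N:7]=[C:4]=[S:9])=[CH2:1]`

The two reactions drawn here belong to one class: read from left to right, each is a [3,3]-sigmatropic rearrangement of an allylic cyanate or thiocyanate to an isocyanate or isothiocyanate.

What stays the same in the (methoxycarbonyl)methyl member and the dimethoxymethyl member is the reacting chain of six atoms: the terminal methylene carbon C6, double-bonded to C2, then the methylene carbon C1, the sulfur S9, the cyano carbon C4 and the cyano nitrogen N7. Each reactant is an allylic thiocyanate. In both members, N7-C6 forms and S9-C1 breaks, and the reacting atoms form a ring of six atoms at the transition state. In the same step, C2-C6 drops to a single bond, C1-C2 rises to a double bond, C4-S9 rises to a double bond and N7-C4 drops to a double bond. The one group that is changed stands on C2. In the (methoxycarbonyl)methyl member it is a methylene carrying a methyl ester; in the dimethoxymethyl member it is a carbon bearing two methoxy groups and one hydrogen. C2 neither gains nor loses a bond to another atom, and it is bonded to both C1, which loses a bond, and C6, which gains one. Each product is an allylic isothiocyanate: C1 is now the terminal methylene carbon, and C6 carries the isothiocyanate group through N7.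

One set of geometries, from B3LYP-D3(BJ)/def2-SVP, serves both kinds of energy, and the harmonic frequencies come from there too; every barrier below is computed at B3LYP-D3(BJ)/def2-SVP in the gas phase; at 1.0 kcal/mol or less a gap counts as too close to call; a barrier means, for both members, the height above the reactant at its lowest located minimum; the free energies are for 298.15 K, each molecule taken as an ideal gas at 1 atm.

The (methoxycarbonyl)methyl member's barrier stands at 19.9 kcal/mol and the dimethoxymethyl member's at 18.7 kcal/mol in electronic energy; the dimethoxymethyl member's is the lower by 1.2 kcal/mol.

In free energy, the (methoxycarbonyl)methyl member has a barrier of 21.7 kcal/mol and the dimethoxymethyl member one of 19.3 kcal/mol: the two lie 2.4 kcal/mol apart, and the dimethoxymethyl member has the lower barrier.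

The (methoxycarbonyl)methyl member's barrier moves by +1.8 kcal/mol from electronic energy to free energy, the dimethoxymethyl member's by +0.6 kcal/mol: the gap (the dimethoxymethyl member's barrier less the (methoxycarbonyl)methyl member's) goes from -1.2 kcal/mol to -2.4 kcal/mol and so moves by 1.2 kcal/mol.

Over 206 counted pairs, made of 148 reactions of this class, a gap moves by 0.4 kcal/mol in the median where a barrier moves by 0.6 kcal/mol (sizes alone), and by 1.1 kcal/mol or less in eight pairs of ten; where the gap is called in electronic energy, in 141 pairs, the order holds in free energy in 125, turns in none and is too close to call in 16; the count holds this pair too.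

If a further pair of this class is in question, take the gap in electronic energy as the estimate of the gap in free energy, usually to within 1.1 kcal/mol; the barriers themselves move somewhat further: 0.6 kcal/mol in the median against 0.4 kcal/mol, less than twice as far; how true the harmonic treatment is lies outside these numbers.

Here the gap moves by 1.2 kcal/mol and so lies beyond the 1.1 kcal/mol that eight of ten keep; the order of the two holds, with the dimethoxymethyl member the lower in electronic energy as in free energy.

How often such an estimate holds was counted on some computed cases of the class; for further cases it may hold less often.

Outside that comparison, on the same geometries, the more reliable ωB97M-V/def2-TZVP gives electronic barriers of 28.7 kcal/mol for the (methoxycarbonyl)methyl member and 26.9 kcal/mol for the dimethoxymethyl member.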